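What changes, atom by atom, when this chain of three nitrogens meets this alkyne?

Let us start with the drawing, `C/[N:9]=[N+:6](\C)[N-:4]c1ccccc1Cl.Br[C:7]#[CH:3]>>C[N:9]1[N:6](C)[N:4](c2ccccc2Cl)[C:7](Br)=[CH:3]1`, and read what sits at each reacting atom. N9 carries a methyl group and stands at one end of the nitrogen chain. N6, the middle nitrogen, carries a second methyl group and the formal positive charge. N4, at the other end, carries the formal negative charge and a phenyl ring, and that ring has a chlorine on the carbon next to the one bonded to N4. On the alkyne, C7 carries bromine and C3 carries hydrogen.

The step drawn here, read from left to right, is a 1,3-dipolar cycloaddition of an azimine to an alkyne.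

On the left stand two molecules: the open-chain azimine, with N9 drawn double to N6, and a two-carbon alkyne, with C3 and C7 joined by a triple bond. On the right stands one neutral molecule, a ring of five atoms, three nitrogens and two carbons, running N9, N6, N4, C7, C3 and back to N9. Two bonds are new there: N9-C3 forms, and N4-C7 forms. The carbon with bromine is now bonded to the nitrogen with the chlorophenyl ring, and the carbon with hydrogen to a nitrogen with a methyl group. N9-N6 drops to a single bond. C3-C7 drops to a double bond, the one double bond of the ring. No bond is gone on the product side. Each of the three nitrogens has three single bonds in the product.

By reaction energy is meant the difference between the separate, relaxed molecules of the two sides; electronic energies in the gas phase are used throughout; only the level of the energy changes: the geometries are those of B3LYP-D3(BJ)/def2-SVP. This step's reaction energy is -57.6 kcal/mol at B3LYP-D3(BJ)/def2-SVP and -50.4 kcal/mol at B3LYP-D3(BJ)/def2-TZVP: a shift of +7.2 kcal/mol. Among the 413 steps counted for this class, the same change of level shifts the reaction energy by +9.5 kcal/mol in the median, by +7.8 kcal/mol to +11.4 kcal/mol in eight of ten; among those counted, this step lies under that span. On a further step of the class, add 9.5 kcal/mol to its reaction energy at B3LYP-D3(BJ)/def2-SVP to estimate the one at B3LYP-D3(BJ)/def2-TZVP, usually to within 1.9 kcal/mol (how far the span above reaches from its median); that margin is on the change of level alone. Worked on this step, -57.6 kcal/mol plus 9.5 kcal/mol makes -48.1 kcal/mol; the value computed at B3LYP-D3(BJ)/def2-TZVP is -50.4 kcal/mol, a gap of 2.3 kcal/mol, outside the margin.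

How often such an estimate holds was counted on some computed cases of the class; for further cases it may hold less often.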